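`CO[c:3]1[cH:7][cH:5]oc(=O)[cH:9]1.CO[C:8]#[C:2]C>>CO[C:3]1=[CH:7][C@H:5]2OC(=O)[C@@H:9]1[C:8](OC)=[C:2]2C`

`CO[c:3]1[cH:7][cH:5]oc(=O)[cH:9]1.C[C:2]#[C:8]C(F)(F)F>>CO[C:3]1=[CH:7][C@H:5]2OC(=O)[C@@H:9]1[C:8](C(F)(F)F)=[C:2]2C`

Each of the two reactions drawn here, read from left to right, is a Diels-Alder reaction of a 2-pyrone with an alkyne.

The methoxy member and the trifluoromethyl member start from one and the same pyrone, a six-membered unsaturated lactone that carries a methoxy group on its ring. Within that ring, C5 is bonded to the ring oxygen and C9 to the carbonyl carbon; C7 and C3 link these two ends, and the methoxy group stands on C3. The other partner in each case is an internal alkyne, C8-C2, with a methyl group on C2.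

In both members, two bonds form: C9-C8 and C5-C2. As drawn, no bond breaks. C9-C3 and C7-C5 each drop to a single bond, C3-C7 rises to a double bond, and C8-C2 drops to a double bond.

The one group that is changed is the substituent on C8 of the alkyne: a methoxy group in the methoxy member, a trifluoromethyl group in the trifluoromethyl member. This group sits directly on a reacting atom, C8, which gains the new bond C9-C8.

Each product is a bridged bicyclic lactone that keeps every substituent of its two partners. C5 and C9 are its bridgehead atoms, linked by the ring oxygen and the carbonyl carbon, by C7 and C3, and by C2 and C8.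

A barrier means, for both members, the height above the separated molecules; the geometries come from B3LYP-D3(BJ)/def2-SVP for both levels; the kind of energy and the medium stay the same throughout: electronic energy, in the gas phase; gaps of 1.0 kcal/mol or less are left uncalled.

At B3LYP-D3(BJ)/def2-SVP the calculation gives 22.2 kcal/mol for the methoxy member and 19.7 kcal/mol for the trifluoromethyl member, a gap of 2.5 kcal/mol with the trifluoromethyl member as the lower.

At B3LYP-D3(BJ)/def2-TZVP one finds a barrier of 26.0 kcal/mol for the methoxy member and of 25.0 kcal/mol for the trifluoromethyl member; with 1.0 kcal/mol between the two, the barriers are too close to call.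

From B3LYP-D3(BJ)/def2-SVP to B3LYP-D3(BJ)/def2-TZVP the methoxy member's barrier moves by +3.8 kcal/mol and the trifluoromethyl member's by +5.3 kcal/mol: the gap (the trifluoromethyl member's barrier less the methoxy member's) goes from -2.5 kcal/mol to -1.0 kcal/mol and so moves by 1.5 kcal/mol.

Taking the counted pairs of the class together, 550 pairs of 320 reactions, the sizes of the moves have these medians: 3.7 kcal/mol for a barrier, 0.6 kcal/mol for a gap; for eight of ten gaps the move is 1.0 kcal/mol or less; where the gap is called at B3LYP-D3(BJ)/def2-SVP, in 355 pairs, the order holds at B3LYP-D3(BJ)/def2-TZVP in 307, turns in none and is too close to call in 48; the class's count takes in this pair too.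

For a further pair of this class, carry the gap over from B3LYP-D3(BJ)/def2-SVP to B3LYP-D3(BJ)/def2-TZVP unchanged and allow 1.0 kcal/mol, which covers eight cases of ten; a single barrier is another matter: its median move, 3.7 kcal/mol, is at least twice the gap's, 0.6 kcal/mol; these numbers are on the change of level alone, not on how true either level is.

With 1.5 kcal/mol, the move of this pair's gap lies beyond the allowance of 1.0 kcal/mol; the pair's order, called at B3LYP-D3(BJ)/def2-SVP, comes too close to call at B3LYP-D3(BJ)/def2-TZVP.

How often such an estimate holds was counted on some computed cases of the class; for further cases it may hold less often.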